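We begin at the frontier orbitals of the two molecules on the board, where partner A is `C[C:2]#[N+:7][S-:8]`, which bears C2, N7 and S8, and partner B is `C[C:1](C)=[N:9]C1CC1`, which bears C1 and N9. For partner A, the calculation places the HOMO of partner A at -5.7 eV at B3LYP-D3(BJ)/def2-SVP and the LUMO of partner A at -0.2 eV at B3LYP-D3(BJ)/def2-SVP. Partner B has the HOMO of partner B at -6.5 eV at B3LYP-D3(BJ)/def2-SVP and the LUMO of partner B at 0.1 eV at B3LYP-D3(BJ)/def2-SVP. Which HOMO sits closer to the other partner's LUMO? Here the gap from the HOMO of partner B to the LUMO of partner A at B3LYP-D3(BJ)/def2-SVP, 6.3 eV, is larger than the gap from the HOMO of partner A to the LUMO of partner B at B3LYP-D3(BJ)/def2-SVP, 5.9 eV.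

Now let us draw the whole step: `C[C:2]#[N+:7][S-:8].C[C:1](C)=[N:9]C1CC1>>C[C:2]1=[N:7][S:8][N:9](C2CC2)[C:1]1(C)C`. The step drawn here, read from left to right, is a 1,3-dipolar cycloaddition of a nitrile sulfide to an imine. This way round is one of two ways in which these two partners could add; calculation alone does not settle which way such partners take in an experiment.

What can we read off the drawing? C2 bears a methyl group and is triply bonded to N7, which carries the formal positive charge, while S8 carries the formal negative charge. C1 bears two methyl groups and is doubly bonded to N9, and N9 bears the cyclopropyl ring. Two bonds form, C2-C1 and S8-N9. C1-N9 drops to a single bond, and the product has C2-N7 drawn as a double bond. The product is a five-membered ring.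

What do the two new contacts look like at the saddle point? The optimised structure has C2-C1 at 2.12 Å and S8-N9 at 2.57 Å at the transition state. For comparison, the finished ring has a C2-C1 distance of 1.55 Å at the product end of the path and an S8-N9 distance of 1.76 Å.

We need bond orders next, and by bond order is meant the Wiberg bond order in the IAO basis, at B3LYP-D3(BJ)/def2-SVP. How far has each new bond come? The calculation finds a bond order of 0.36 for C2-C1 at the transition state and a bond order of 0.28 for S8-N9. In terms of progress, C2-C1 has made 38% of its change in bond order, and S8-N9 has made 30% of its change in bond order. The two old multiple bonds stand at a bond order of 2.08 for C2-N7 and a bond order of 1.51 for C1-N9. Taking the pair of new bonds, we read a synchronicity of 0.88 at the transition state.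

Where does this point lie between the two ends? Here the saddle point is early, and the path runs in one stage.

Now for energies. Unless something else is named, barriers are counted from the complex of the two partners and given in free energy (harmonic, 1 M), in the gas phase, at ωB97X-D/def2-SVP//B3LYP-D3(BJ)/def2-SVP. What does it cost to bend each partner into its shape at the saddle point? We see that the electronic distortion energy of partner A at B3LYP-D3(BJ)/def2-SVP in the gas phase, 21.3 kcal/mol, is larger than that of partner B, 12.0 kcal/mol. And what comes back once the two distorted partners meet? On the board, the 21.3 kcal/mol of electronic energy to distort partner A, the 12.0 kcal/mol of electronic energy to distort partner B and the electronic interaction energy of -18.1 kcal/mol between them add up to the barrier of 15.2 kcal/mol in electronic energy above the separated molecules at B3LYP-D3(BJ)/def2-SVP in the gas phase.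

How high is the climb for the step itself? Our working figure is a 31.0 kcal/mol barrier above the complex of the two partners, in free energy (harmonic, 1 M) at ωB97X-D/def2-SVP//B3LYP-D3(BJ)/def2-SVP in the gas phase. And where does the step end? The path closes with a -15.5 kcal/mol reaction energy between the minima at the two ends of the path, in free energy (harmonic, 1 M) at ωB97X-D/def2-SVP//B3LYP-D3(BJ)/def2-SVP in the gas phase.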